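I start with what both paths share. The two molecules are the same: `COC(=O)C[N:1]=[N+:5]=[N-:2]` and `CC(=O)O[CH:4]=[CH2:7]`. On the azide, N1 carries the ester side chain, N5 stands in the middle of the three nitrogens, and N2 is the unsubstituted end. On the vinyl ester, C4 carries the acetoxy group and C7 is the methylene end of the double bond. Whichever way they meet, N1 and N2 each take one carbon and a ring of five atoms closes. C4-C7 drops to a single bond, and N1-N5 drops to a single bond. The fork lies in one choice: which nitrogen goes to which carbon.

I draw one way: `COC(=O)C[N:1]=[N+:5]=[N-:2].CC(=O)O[CH:4]=[CH2:7]>>COC(=O)C[N:1]1[N:5]=[N:2][C@H:4](OC(C)=O)[CH2:7]1`. Here N1-C7 forms and N2-C4 forms. The carbon with the acetoxy group lands on the terminal nitrogen. I call this the substituted carbon at terminal nitrogen path.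

Now the other way: `COC(=O)C[N:1]=[N+:5]=[N-:2].CC(=O)O[CH:4]=[CH2:7]>>COC(=O)C[N:1]1[N:5]=[N:2][CH2:7][C@@H:4]1OC(C)=O`. Here N1-C4 forms and N2-C7 forms. The carbon with the acetoxy group lands on the nitrogen that holds the side chain. This is the substituted carbon at substituted nitrogen path.

Several things are open. How far has each path come at its saddle point? How high is each barrier, and which path has the smaller one? How even are the two new bonds? Where does the charge lie?

I take the saddle points first. The bond orders are of Wiberg's kind, in the IAO basis and the charges are IAO charges, at B3LYP-D3(BJ)/def2-SVP. On both paths the reacting atoms form a ring of five atoms, and the transition state is early in both paths. The two paths are about the same in the mean share of their change in bond order that the two forming bonds have made and the charge on N2, all at the transition state.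

Now the heights. The level is ωB97M-V/def2-TZVP//B3LYP-D3(BJ)/def2-SVP in the gas phase, the energies are given in electronic energy and a barrier is counted from the separated molecules, unless something else is named. Side by side, going from the substituted carbon at substituted nitrogen path to the substituted carbon at terminal nitrogen path raises the barrier in electronic energy above the separated molecules at ωB97M-V/def2-TZVP//B3LYP-D3(BJ)/def2-SVP in the gas phase by 6.9 kcal/mol, from 15.0 kcal/mol to 21.9 kcal/mol. The substituted carbon at substituted nitrogen path is favoured over the substituted carbon at terminal nitrogen path, of the paths computed.

What sets the two saddle points apart? I begin with the balance between the two new bonds. The synchronicity at the transition state of the substituted carbon at terminal nitrogen path, 0.95, is larger than that at the transition state of the substituted carbon at substituted nitrogen path, 0.85. I look closer at the path with the acetoxy carbon on the terminal nitrogen: N1-C7 and N2-C4 are about equally far along at the transition state of the substituted carbon at terminal nitrogen path.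

Then the atoms. N1 meets C7 on one path and C4 on the other. The charge on N1 at the transition state of the substituted carbon at terminal nitrogen path, -0.19 e, is more positive than that at the transition state of the substituted carbon at substituted nitrogen path, -0.23 e. I turn to the two carbons. The substituted carbon at terminal nitrogen path shows a charge of 0.03 e on C4 at the transition state of the substituted carbon at terminal nitrogen path and a charge of -0.28 e on C7. The substituted carbon at substituted nitrogen path shows a charge of 0.10 e on C4 at the transition state of the substituted carbon at substituted nitrogen path and a charge of -0.31 e on C7.

How do the two rings compare once they have closed? The reaction energy in electronic energy between the separate, relaxed molecules of the two sides at ωB97M-V/def2-TZVP//B3LYP-D3(BJ)/def2-SVP in the gas phase on the substituted carbon at terminal nitrogen path, -32.6 kcal/mol, is higher than that on the substituted carbon at substituted nitrogen path, -38.3 kcal/mol.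

I read the barriers once more, now at the level used for the geometries. The barrier in electronic energy above the separated molecules at B3LYP-D3(BJ)/def2-SVP in the gas phase on the substituted carbon at substituted nitrogen path, 7.9 kcal/mol, is lower than that on the substituted carbon at terminal nitrogen path, 13.6 kcal/mol.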